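Bonds to make in `[CH:9]#[N+:5][CH2-:3].CCC[C:6]#[C:1]C>>CCC[C:6]1=[C:1](C)[CH:9]=[N:5][CH2:3]1`: C9-C1 and C3-C6. As drawn, from left to right, this step is a 1,3-dipolar cycloaddition of a nitrile ylide to an alkyne. The nitrile ylide is a three-atom chain: C9 carries one hydrogen and a triple bond to N5, N5 has the formal plus charge and a single bond to C3, and C3 is a methylene end with the formal minus charge. In the alkyne, C1 bears a methyl group and C6 a propyl chain, and C1-C6 is a triple bond that is a double bond in the product. The product is a five-membered ring of C6, C1, C9, N5 and C3 with no formal charges; the triple bond at N5 is drawn double there, and C3 is a methylene between N5 and C6. Each barrier stands above the separated molecules; no structure was relaxed in a solvent model: each such model acts on the gas-phase geometries as they are; one level serves throughout, B3LYP-D3(BJ)/def2-SVP, and the energies are electronic. From the gas phase to a conductor-like polarizable continuum model of acetonitrile this step's barrier goes from 10.0 kcal/mol to 12.4 kcal/mol; that makes a shift of +2.4 kcal/mol. Taking the 305 counted steps of the class together, this change of medium moves the barrier by +1.8 kcal/mol in the median; +1.1 kcal/mol to +2.6 kcal/mol covers eight of ten steps; this step belongs to those counted and lies within that span. As for a further step of this class, the barrier in the conductor-like model of acetonitrile is estimated as the one in the gas phase plus 1.8 kcal/mol; that estimate has a margin of 0.8 kcal/mol (so far does the span reach from its median); the margin takes up the spread of the shift: how near a continuum model comes to a real solvent is another matter. This step's barrier by the rule is 10.0 kcal/mol plus 1.8 kcal/mol, which is 11.8 kcal/mol, and the calculation in the conductor-like model of acetonitrile has 12.4 kcal/mol, a distance of 0.6 kcal/mol, inside the margin; without the 1.8 kcal/mol of the rule the gap is 2.4 kcal/mol.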